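The ring to watch in `COC(=O)[c:4]1o[cH:9][cH:5][cH:8]1.c1cc(C[CH:7]=[O:3])co1>>COC(=O)[C@@:4]12O[C@@H:9]([CH:5]=[CH:8]1)[O:3][C@H:7]2Cc1ccoc1` is the ring of six reacting atoms at the saddle point: C4, C8, C5, C9, O3 and C7. The transition state is endo.

Reading round that ring from the structures: `COC(=O)[c:4]1[cH:8][cH:5][cH:9]o1` offers the four carbons C4, C8, C5 and C9 of its five-membered ring, with the ester group on C4 and the ring oxygen between C4 and C9. The aldehyde `[O:3]=[CH:7]Cc1ccoc1` offers C7 and O3, and its own five-membered ring, on the methylene group next to C7, stays as drawn. C4-C7 forms and C9-O3 forms. C4-C8, C5-C9 and C7-O3 each drop to a single bond, and C8-C5 rises to a double bond. In `COC(=O)[C@@:4]12[CH:8]=[CH:5][C@@H:9]([O:3][C@H:7]1Cc1ccoc1)O2`, C4 holds the ester group and C7, and C9 holds two oxygens, the old ring oxygen and O3. The step drawn here, read from left to right, is a hetero-Diels-Alder reaction of a diene with a heterodienophile.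

The saddle point and the minima on both sides were optimised at B3LYP-D3(BJ)/def2-SVP; every other level here is a single point on those structures. Open questions for these notes: how high is the barrier at the geometry's own level, what does each other level give for the same structures, and how far does each number stand from the first one?

Unless the sentence names something else, read every energy as electronic energy at B3LYP-D3(BJ)/def2-SVP in the gas phase and every barrier as measured from the separated molecules. The calculation gives a barrier of 22.7 kcal/mol above the separated molecules, in electronic energy at B3LYP-D3(BJ)/def2-SVP in the gas phase. With the basis set changed, the same structures give a barrier of 26.8 kcal/mol above the separated molecules, in electronic energy at B3LYP-D3(BJ)/def2-TZVP//B3LYP-D3(BJ)/def2-SVP in the gas phase. A second functional, back on the basis set of the geometry, brings a barrier of 18.8 kcal/mol above the separated molecules, in electronic energy at PBE0-D3(BJ)/def2-SVP//B3LYP-D3(BJ)/def2-SVP in the gas phase. A third functional on that basis set yields a barrier of 23.1 kcal/mol above the separated molecules, in electronic energy at ωB97X-D/def2-SVP//B3LYP-D3(BJ)/def2-SVP in the gas phase. Its partner on the other basis set has a barrier of 26.7 kcal/mol above the separated molecules, in electronic energy at ωB97X-D/def2-TZVP//B3LYP-D3(BJ)/def2-SVP in the gas phase.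

Now the two ends of the step. What separates the reactants from the product? Starting again from the geometry's own level, the answer is a reaction energy of 8.4 kcal/mol between the separate, relaxed molecules of the two sides, in electronic energy at B3LYP-D3(BJ)/def2-SVP in the gas phase. With the basis set changed, the figure is a reaction energy of 13.5 kcal/mol between the separate, relaxed molecules of the two sides, in electronic energy at B3LYP-D3(BJ)/def2-TZVP//B3LYP-D3(BJ)/def2-SVP in the gas phase. The second functional has a reaction energy of 1.2 kcal/mol between the separate, relaxed molecules of the two sides, in electronic energy at PBE0-D3(BJ)/def2-SVP//B3LYP-D3(BJ)/def2-SVP in the gas phase. The third functional has a reaction energy of 3.5 kcal/mol between the separate, relaxed molecules of the two sides, in electronic energy at ωB97X-D/def2-SVP//B3LYP-D3(BJ)/def2-SVP in the gas phase. On the other basis set, that third functional has a reaction energy of 7.9 kcal/mol between the separate, relaxed molecules of the two sides, in electronic energy at ωB97X-D/def2-TZVP//B3LYP-D3(BJ)/def2-SVP in the gas phase.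

Back to the barrier, with each level now set beside the geometry's own, in the same order. Taking the basis set alone, set against B3LYP-D3(BJ)/def2-SVP, B3LYP-D3(BJ)/def2-TZVP//B3LYP-D3(BJ)/def2-SVP raises the barrier, counted from the separated molecules, by 4.1 kcal/mol; both barriers are in electronic energy in the gas phase. For the second functional, set against B3LYP-D3(BJ)/def2-SVP, PBE0-D3(BJ)/def2-SVP//B3LYP-D3(BJ)/def2-SVP lowers the barrier, counted from the separated molecules, by 3.9 kcal/mol; both barriers are in electronic energy in the gas phase. For the third functional, set against B3LYP-D3(BJ)/def2-SVP, ωB97X-D/def2-SVP//B3LYP-D3(BJ)/def2-SVP moves the barrier, counted from the separated molecules, by 0.4 kcal/mol: the two values count as about the same; both barriers are in electronic energy in the gas phase. And with that third functional on the other basis set, set against B3LYP-D3(BJ)/def2-SVP, ωB97X-D/def2-TZVP//B3LYP-D3(BJ)/def2-SVP raises the barrier, counted from the separated molecules, by 4.0 kcal/mol; both barriers are in electronic energy in the gas phase.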